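`O=[S:6]1(=O)[CH2:9][CH:4]=[CH:1][C@@H:5]1Br>>O=[S:6]=O.Br/[CH:5]=[CH:1]/[CH:4]=[CH2:9]`

`O=[S:6]1(=O)[CH2:9][CH:4]=[CH:1][C@H:5]1c1ccc(Br)cc1>>O=[S:6]=O.Brc1ccc(/[CH:5]=[CH:1]/[CH:4]=[CH2:9])cc1`

As drawn, from left to right, either reaction is a cheletropic loss of sulfur dioxide from a 3-sulfolene to a diene.

Same in both: the ring and everything that happens to it. Each reactant is a five-membered ring holding one sulfonyl group and one carbon-carbon double bond. Going round it: S6 carries the two oxygens and is bonded to C9, a methylene carbon, and to C5; C9 is bonded to C4; C4 is double-bonded to C1; C1 is bonded back to C5. C9-S6 and C5-S6 break, and S6 leaves with both its oxygens as sulfur dioxide. As drawn, no two atoms that start apart end up bonded. In the carbon chain, C9-C4 rises to a double bond, C1-C5 rises to a double bond, and C4-C1 drops to a single bond. The other product is an open-chain diene with C9 as its methylene end. C1-C5 is drawn trans, with the group on C5 opposite C4. Now the one change: the group on C5. C5 is an atom of a breaking bond, so the group sits directly on a reacting atom. In the bromo member that group is a bromine atom. In the 4-bromophenyl member it is a phenyl ring joined to C5 through one ring carbon, with a bromine atom para to that carbon.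

The level and the medium stay the same throughout: B3LYP-D3(BJ)/def2-SVP, in the gas phase; both members' barriers are counted from the reactant at its lowest located minimum; no lower barrier is named where the two lie within 1.0 kcal/mol; both kinds of energy rest on the geometries computed at B3LYP-D3(BJ)/def2-SVP, and the harmonic frequencies are computed there too; 298.15 K and 1 atm, ideal gas, are the conditions of the free energies. In electronic energy one finds a barrier of 18.0 kcal/mol for the bromo member and of 15.7 kcal/mol for the 4-bromophenyl member; between the two lies a gap of 2.3 kcal/mol, the 4-bromophenyl member being the lower. In free energy, the bromo member has a barrier of 15.2 kcal/mol and the 4-bromophenyl member one of 12.9 kcal/mol; the gap is 2.3 kcal/mol, and the lower barrier is the 4-bromophenyl member's. From electronic energy to free energy the bromo member's barrier moves by -2.8 kcal/mol and the 4-bromophenyl member's by -2.8 kcal/mol; the gap, the 4-bromophenyl member's barrier less the bromo member's, stays at -2.3 kcal/mol: no move, to the tenth. With 397 pairs of 293 reactions of this class counted, the same change of the kind of energy moves a barrier by 2.5 kcal/mol in the median and a pair's gap by 0.4 kcal/mol, sizes without sign; eight of ten gaps move by 1.2 kcal/mol or less; of the 225 pairs whose gap is called in electronic energy, the order is kept in free energy by 179, turned round by none and too close to call for 46; this pair is one of those counted. Should a further pair of this class come up, the gap in free energy is usually found within 1.2 kcal/mol of the gap in electronic energy; a single barrier is another matter: its median move, 2.5 kcal/mol, is at least twice the gap's, 0.4 kcal/mol; none of these numbers says how accurate the harmonic treatment is. With 0.0 kcal/mol, the move of this pair's gap lies within the 1.2 kcal/mol that eight of ten keep; the 4-bromophenyl member has the lower barrier in electronic energy and in free energy alike: the order holds.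

How often such an estimate holds was counted on some computed cases of the class; for further cases it may hold less often.

Outside that comparison, on the same geometries, the more reliable ωB97M-V/def2-TZVP gives electronic barriers of 31.4 kcal/mol for the bromo member and 29.4 kcal/mol for the 4-bromophenyl member.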